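Every bond stays in place across this step, and start and end share one drawing: `[CH2:2](c1c(ccc2ccccc12)O)[c:9]1[c:1]([nH:6]c([nH]c1=O)=S)-[c:7]1[c:5](ccc[cH:3]1)[Cl:10]`. Your question was this: what does it cost to turn the chlorophenyl ring about C7-C1, the bond joining it to the thiouracil ring? A neural network potential named OrbMol v2 produced the structures and energies. Before any figures, read the drawing and note the naphthol group hanging one carbon out from the thiouracil ring. The motion is a biaryl-type turn through the plane. Around C7-C1, C3 bears a hydrogen, C5 bears a chlorine, N6 bears a hydrogen and C9 bears a methylene carbon. Going through the plane brings C5 past N6 and C3 past C9.

The forecaster saw a crowded biaryl and reasoned that the rings began close to perpendicular, with the naphthol group probably folded over the phenyl face to widen the twist. This passage was judged the easier of the pair, as the chlorine slid past the hydrogen on N6 in a tight contact softened by attraction between that polarised hydrogen and the chlorine. The hydrogen on C3 met the methylene, which could bend away and tilt its naphthol group out of the plane. With the heavy groups kept apart, the forecaster placed the barrier well below that of the route taking the chlorine past the methylene. Angle splaying at C1 and C7 still had to be paid, the methylene was buttressed by the carbonyl and the aryl group, and any stacking of the naphthol on the phenyl ring was lost. Adding these costs, the forecaster settled on a moderate barrier.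

Here is what the calculation returned, geometry first. The potential aims to copy ωB97M-V in def2-TZVPD. At the outset the twist about C7-C1 is about 70°, at the top 3°, at the finish about 75°. The forecast of 80° for the twist at the start was about 10° too wide. The torsion C5-C7-C1-C9 measures -178° at the top. At the outset C7-C1 is 1.49 Å, at the top 1.51 Å, at the finish 1.49 Å. The angle C7-C1-N6 reads 114° at the top, against 115° at the outset and 114° at the finish. Now follow the ring as it passes. On the edge where C5 faces N6, the closest contact at the top is Cl10···H6 at 2.04 Å, and on the edge where C3 faces C9, the closest contact at the top is H3···H2 at 1.85 Å. That leaves the energies. The measure is gas-phase electronic energy, from the starting minimum, unless noted. The answer to your question is a barrier of 17.7 kcal/mol in electronic energy, with a free energy barrier of 18.7 kcal/mol at 298 K (Grimme's treatment of low modes) beside it. The path was traced from one starting conformer. The guess of 14.0 kcal/mol for the barrier in electronic energy ended up 3.7 kcal/mol too low. End minus start is 0.1 kcal/mol in electronic energy, too little to call one the lower, and the free energy of the step at 298 K comes to 0.0 kcal/mol. The passage with C5 facing C9 was not computed.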